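`C[N+:6](C)([CH2-:3])[CH2:7][C@H:4](C)C#N`

Look at the left-hand structure. N6 carries a formal positive charge and holds two methyl groups, the negatively charged methylene C3 and the methylene C7. C7 is joined to C4, and C4 bears a methyl group, a cyano group and the hydrogen H4. The step as drawn is `C[N+:6](C)([CH2-:3])[CH2:7][C@H:4](C)C#N>>C[N:6](C)[CH3:3].C[C:4](C#N)=[CH2:7]`. As drawn, from left to right, this step is an alpha',beta elimination of a free ammonium ylide over five centres, the ylide carbon taking the beta hydrogen, giving an alkene and a tertiary amine. H4-C3 forms, H4-C4 breaks and C7-N6 breaks, while C4-C7 rises to a double bond.

Before I plan around a barrier for this step, I want to know what kind of number I am holding. How high is the saddle point? Does the figure shift with the kind of energy quoted? From which point on the path does the count start?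

What follows is electronic energy at ωB97M-V/def2-TZVP on geometries from B3LYP-D3(BJ)/def2-SVP in the gas phase, with each barrier counted from the reactant at its lowest located minimum, wherever nothing else is named. On that footing the ylide has a barrier of 12.2 kcal/mol above the reactant at its lowest located minimum, in electronic energy at ωB97M-V/def2-TZVP//B3LYP-D3(BJ)/def2-SVP in the gas phase. The first rung of corrections holds a barrier of 10.7 kcal/mol above the reactant at its lowest located minimum, in electronic energy with zero-point energy at ωB97M-V/def2-TZVP//B3LYP-D3(BJ)/def2-SVP in the gas phase. The next rung holds a barrier of 10.7 kcal/mol above the reactant at its lowest located minimum, in enthalpy at ωB97M-V/def2-TZVP//B3LYP-D3(BJ)/def2-SVP in the gas phase.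

The figure that goes into a rate estimate is the height of the saddle point with heat and disorder both reckoned in. The plain version of it comes out as a barrier of 10.7 kcal/mol above the reactant at its lowest located minimum, in free energy (harmonic, 1 atm) at ωB97M-V/def2-TZVP//B3LYP-D3(BJ)/def2-SVP in the gas phase. Giving the low modes their own treatment brings a barrier of 10.7 kcal/mol above the reactant at its lowest located minimum, in free energy (low modes after Grimme, 1 atm) at ωB97M-V/def2-TZVP//B3LYP-D3(BJ)/def2-SVP in the gas phase. The standard state is the remaining switch, and the harmonic treatment there has a barrier of 10.7 kcal/mol above the reactant at its lowest located minimum, in free energy (harmonic, 1 M) at ωB97M-V/def2-TZVP//B3LYP-D3(BJ)/def2-SVP in the gas phase. With the low modes treated as well, the calculation has a barrier of 10.7 kcal/mol above the reactant at its lowest located minimum, in free energy (low modes after Grimme, 1 M) at ωB97M-V/def2-TZVP//B3LYP-D3(BJ)/def2-SVP in the gas phase.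

Where does the count start, though? The path has a minimum of its own at its reactant end. Counted from that point, the step has a barrier of 10.1 kcal/mol above the minimum at the reactant end of the path, in electronic energy at ωB97M-V/def2-TZVP//B3LYP-D3(BJ)/def2-SVP in the gas phase.

Where does the step lead? Its far end is the tertiary amine and the alkene. The step has a -43.6 kcal/mol reaction energy between the minima at the two ends of the path, in electronic energy at ωB97M-V/def2-TZVP//B3LYP-D3(BJ)/def2-SVP in the gas phase. The calculation also records a -49.5 kcal/mol reaction energy between the minima at the two ends of the path, in electronic energy at B3LYP-D3(BJ)/def2-SVP in the gas phase.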